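`CC(C)/[CH:5]=[S+:6]/[O-:2].CC(=O)OCC[C:9]#[CH:3]>>CC(=O)OCC[C:9]1=[CH:3][C@H:5](C(C)C)[S:6][O:2]1`

`CC(C)/[CH:5]=[S+:6]/[O-:2].c1ccc(C[C:9]#[CH:3])nc1>>CC(C)[C@H:5]1[S:6][O:2][C:9](Cc2ccccn2)=[CH:3]1`

The two reactions drawn here belong to one class: read from left to right, each is a 1,3-dipolar cycloaddition of a sulfine (a thiocarbonyl oxide) to an alkyne.

What stays the same in the acetoxymethyl member and the 2-pyridyl member is the sulfine and the terminal alkyne unit. The sulfine carries an isopropyl group and a hydrogen on C5; C5 is double-bonded to S6, and S6 bears O2, with a formal positive charge on S6 and a formal negative charge on O2. In each alkyne, C3 bears a hydrogen, C9 bears a methylene, and a triple bond joins C3 and C9. Two bonds form in both reactions, C5-C3 and O2-C9, and no bond breaks as drawn. C5-S6 drops to a single bond, and C3-C9 is drawn as a double bond in the products. The one group that is changed hangs on the methylene attached to C9. The acetoxymethyl member has an acetoxymethyl group there, a second methylene bound to the oxygen of an acetate; the 2-pyridyl member has a pyridine ring, joined through the carbon next to its ring nitrogen. The group thus stands neither on a reacting atom nor next to one: the methylene lies between it and C9. Each product is a neutral five-membered ring of C9, C3, C5, S6 and O2, with the isopropyl group on C5, now a stereocentre, and the methylene with its group on C9.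

All barriers here are electronic energies from one level, B3LYP-D3(BJ)/def2-SVP; for either member a barrier is the height above the separated molecules; a gap is called only where it is larger than 1.0 kcal/mol; both media are asked on one set of geometries, optimised in the gas phase.

In the gas phase the calculation gives 7.0 kcal/mol for the acetoxymethyl member and 8.2 kcal/mol for the 2-pyridyl member; the gap is 1.2 kcal/mol, and the lower barrier is the acetoxymethyl member's.

The barriers in a conductor-like polarizable continuum model of acetonitrile are 9.5 kcal/mol for the acetoxymethyl member and 11.2 kcal/mol for the 2-pyridyl member; between the two lies a gap of 1.7 kcal/mol, the acetoxymethyl member being the lower.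

The acetoxymethyl member's barrier moves by +2.5 kcal/mol from the gas phase to the conductor-like model of acetonitrile, the 2-pyridyl member's by +3.0 kcal/mol; the gap between the two, counted as the 2-pyridyl member's barrier less the acetoxymethyl member's, changes from +1.2 kcal/mol to +1.7 kcal/mol, by 0.5 kcal/mol.

Taking the counted pairs of the class together, 562 pairs of 457 reactions, barriers move by 3.0 kcal/mol in the median, gaps by 0.4 kcal/mol, each taken without its sign; in eight of ten pairs the gap moves by 1.0 kcal/mol at most; among the 276 pairs with a called gap in the gas phase the order is the same in the conductor-like model of acetonitrile for 221, the other way round for 1 and too close to call for 54; this pair is among those counted.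

Should a further pair of this class come up, the gap in the gas phase stands for the gap in the conductor-like model of acetonitrile, give or take 1.0 kcal/mol in eight cases of ten; a single barrier is another matter: its median move, 3.0 kcal/mol, is at least twice the gap's, 0.4 kcal/mol; these numbers are on the change of medium alone, not on how true the continuum model is.

Worked on this pair: a move of 0.5 kcal/mol, within the 1.0 kcal/mol that eight of ten keep; the order of the two holds, with the acetoxymethyl member the lower in the gas phase as in the conductor-like model of acetonitrile.

How often such an estimate holds was counted on some computed cases of the class; for further cases it may hold less often.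

The def2-SVP basis is too small for the bonds of oxidised sulfur. The gas-phase barriers are better taken from ωB97M-V/def2-TZVP, which on the same geometries gives 19.9 kcal/mol for the acetoxymethyl member and 20.3 kcal/mol for the 2-pyridyl member.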